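`C/[N:6]=[N+:9](\C)[N-:3]C(=O)C(F)(F)F.[CH:4]#[CH:8]>>C[N:6]1[N:9](C)[N:3](C(=O)C(F)(F)F)[CH:8]=[CH:4]1`

`C/[N:6]=[N+:9](\C)[N-:3]C1CC1.[CH:4]#[CH:8]>>C[N:6]1[N:9](C)[N:3](C2CC2)[CH:8]=[CH:4]1`

The two reactions shown share their class: either one, taken from left to right as drawn, is a 1,3-dipolar cycloaddition of an azimine to an alkyne.

The two structures differ in one group, the one on N3: the trifluoroacetyl member carries a trifluoroacetyl group there, bound through its carbonyl carbon, and the cyclopropyl member a cyclopropyl group, bound through a ring carbon. N3 is itself an atom whose bonds change: the group stands directly on a reacting atom, on the left-hand side and on the right-hand side alike. On the left-hand side of each reaction stand two molecules: the azimine, a chain of N6, N9 and N3 with a methyl group on N6 and another on N9, and ethyne, with its carbons C4 and C8. The chain is drawn with a double bond between N6 and N9, a positive formal charge on N9 and a negative one on N3. On the right-hand side stands one molecule, a five-membered ring of N6, N9, N3, C8 and C4. In both members the right-hand side has two bonds that the left-hand side lacks, N6-C4 and N3-C8, and no bond breaks. N6-N9 drops to a single bond, C4-C8 is a triple bond on the left-hand side and a double bond on the right-hand side, and the ring is drawn with no formal charges.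

Reactants and products keep their gas-phase structures, and the solvent model is applied to these in a single-point calculation; the reaction energies compared are electronic ones, from the single level B3LYP-D3(BJ)/def2-SVP; reaction energies are ranked with their signs, the more negative being the lower, and not ranked at 1.0 kcal/mol or less apart; a reaction energy is, for both members, the difference between the separate, relaxed molecules of the two sides, left-hand side subtracted from right-hand side.

For the reaction energy in the gas phase the calculation returns -64.6 kcal/mol for the trifluoroacetyl member and -56.6 kcal/mol for the cyclopropyl member; the difference comes to 8.0 kcal/mol, and the lower value belongs to the trifluoroacetyl member.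

In a conductor-like polarizable continuum model of toluene the trifluoroacetyl member shows a reaction energy of -59.9 kcal/mol, the cyclopropyl member one of -53.4 kcal/mol: the trifluoroacetyl member is lower in reaction energy by 6.5 kcal/mol.

The cyclopropyl member's reaction energy less the trifluoroacetyl member's equals the energy of an exchange on paper, in which the cyclopropyl member's reaction runs forwards and the trifluoroacetyl member's backwards.

The shifts from the gas phase to the conductor-like model of toluene are +4.7 kcal/mol (the trifluoroacetyl member) and +3.2 kcal/mol (the cyclopropyl member); that takes the difference from +8.0 kcal/mol to +6.5 kcal/mol: a change of 1.5 kcal/mol.

For 570 pairs from 377 reactions of the class, this change of medium shifts a reaction energy by 3.7 kcal/mol and the difference within a pair by 0.8 kcal/mol, median sizes; in eight pairs out of ten the difference changes by at most 1.7 kcal/mol; a lower member is named in the gas phase in 447 pairs; in the conductor-like model of toluene that member stays lower in 423, gives way in none, and the call is too close in 24; this pair was itself counted.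

Given a further pair from this class, carry the difference in the gas phase over unchanged; eight times out of ten the difference in the conductor-like model of toluene lies within 1.7 kcal/mol of that; in 423 of the 447 ranked pairs the lower member stays the same; single reaction energies are shifted at least twice as much, 3.7 kcal/mol against 0.8 kcal/mol in the median; agreement between the two settings is counted; the accuracy of the continuum model is a separate matter.

This pair: a change of 1.5 kcal/mol in the difference, within the 1.7 kcal/mol that covers eight pairs in ten; in the gas phase as in the conductor-like model of toluene, the lower reaction energy belongs to the trifluoroacetyl member.

How often such an estimate holds was counted on some computed cases of the class; for further cases it may hold less often.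

On the same geometries the more reliable ωB97M-V/def2-TZVP gives gas-phase reaction energies of -61.0 kcal/mol for the trifluoroacetyl member and -56.5 kcal/mol for the cyclopropyl member.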